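`C[Si:9](C)(C)[N:2](c1ccc(Cl)cc1)[CH:3]=[O:8]`

On the left, N2 carries three groups: the silicon Si9 with its three methyl groups, a benzene ring with chlorine para to the nitrogen, and the formyl carbon C3, which holds one hydrogen and the carbonyl oxygen O8. The step as drawn is `C[Si:9](C)(C)[N:2](c1ccc(Cl)cc1)[CH:3]=[O:8]>>C[Si:9](C)(C)[O:8]/[CH:3]=[N:2]/c1ccc(Cl)cc1`. As drawn, from left to right, this step is a 1,3-shift of a silyl group from nitrogen to oxygen. On the right, Si9 sits on O8, with its three methyl groups still in place, while C3 keeps its hydrogen and N2 keeps the ring. N2 and O8 both sit on C3, so Si9 moves between two atoms joined through one carbon. Si9-O8 is the new bond and Si9-N2 breaks, while N2-C3 rises to a double bond and C3-O8 drops to a single bond.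

The forecaster pictured Si9 bridging N2 and O8 and turning five-coordinate. The forecaster reasoned that O8 would engage Si9 as the bond to N2 stretched, and that the bond to N2 would release only then. The forecaster concluded that Si9-O8 would change earlier along the path than Si9-N2. The forecaster expected a central transition state and one continuous stage with no hidden intermediate or plateau. The forecaster reasoned that the aryl group on N2 and a flexible silicon centre should ease the migration, and that these would set the height of the barrier.

Si9 is the atom to watch, through its distances to O8 and N2. Unless something else is named, an energy here is an electronic energy at B3LYP-D3(BJ)/def2-SVP in the gas phase, and a barrier is counted from the minimum at the reactant end of the path. Charges are IAO charges and bond orders are Wiberg bond orders in the IAO basis. Look at Si9-O8 and Si9-N2 on the climb: 2% into the stretch of the path in which the bonds change, the electronic energy at B3LYP-D3(BJ)/def2-SVP in the gas phase stands at 7.7 kcal/mol above the minimum at the reactant end of the path; Si9-O8 is 2.63 Å long (bond order 0.06), Si9-N2 is 1.88 Å long (0.69).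

Where does the transition state lie? The transition state lies at 44% of the stretch of the path in which the bonds change. And what do Si9-O8 and Si9-N2 look like at that point? 44% into the stretch of the path in which the bonds change, the electronic energy at B3LYP-D3(BJ)/def2-SVP in the gas phase stands at 20.5 kcal/mol above the minimum at the reactant end of the path; Si9-O8 is 2.01 Å long (bond order 0.39), Si9-N2 is 2.13 Å long (0.41).

The top of the climb comes out as a 20.5 kcal/mol barrier in electronic energy above the minimum at the reactant end of the path at B3LYP-D3(BJ)/def2-SVP in the gas phase. Beside it stands an 18.6 kcal/mol barrier in electronic energy above the minimum at the reactant end of the path at ωB97M-V/def2-TZVP//B3LYP-D3(BJ)/def2-SVP in the gas phase. As to the height, the blind forecast of 22.0 kcal/mol for the barrier in electronic energy above the minimum at the reactant end of the path at B3LYP-D3(BJ)/def2-SVP in the gas phase lies 1.5 kcal/mol over the calculated value and counts as a hit.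

Do the two bonds at Si9 change together or one after the other? Si9-O8 is half changed at 40% of the stretch of the path in which the bonds change, and Si9-N2 is half changed at 47% of that stretch. On the sequence, the blind forecast that Si9-O8 would change before Si9-N2 along the path has the numbers leaning in its favour: they put Si9-O8 ahead, though not by enough on every measure for a firm call. The forecast that the transition state would be central holds: judged by how far the bond changes have come, the transition state is central. For the shape of the path, the forecast that the path would run in one stage does not hold: the path runs in two stages through a single transition state, with no minimum between them.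

Look again at O8 and N2 around Si9: 99% into the stretch of the path in which the bonds change, the electronic energy at B3LYP-D3(BJ)/def2-SVP in the gas phase stands at 9.0 kcal/mol above the minimum at the reactant end of the path; Si9-O8 is 1.77 Å long (bond order 0.66), Si9-N2 is 2.66 Å long (0.07). The point at 99% of that stretch is not the path's end: its energy stands 6.9 kcal/mol above the minimum at the product end of the path. The calculation puts the step at a reaction energy of 2.1 kcal/mol in electronic energy between the minima at the two ends of the path at B3LYP-D3(BJ)/def2-SVP in the gas phase.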